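Two bonds have to be made in `c1ccc([CH:4]=[N+:3]=[N-:6])cc1.FC(F)(F)[C:9]#[N:7]>>FC(F)(F)[C:9]1=[N:7][N:6]=[N:3][C@@H:4]1c1ccccc1`: C4-C9 and N6-N7, and no pair of atoms drawn as bonded on the left stands apart on the right.

The step drawn here, read from left to right, is a 1,3-dipolar cycloaddition of a diazo compound to a cyano group.

On the left, `c1ccc([CH:4]=[N+:3]=[N-:6])cc1` is phenyldiazomethane: C4 is the diazo carbon, N3 is the central nitrogen with the formal positive charge, and N6 is the terminal nitrogen with the formal negative charge. Its partner, `FC(F)(F)[C:9]#[N:7]`, is trifluoroacetonitrile, whose cyano group joins C9 to N7 by a triple bond. C4 carries the phenyl ring and one hydrogen, and C9 carries the trifluoromethyl group. The new bond C4-C9 links the diazo carbon to the cyano carbon, and the new bond N6-N7 links the terminal nitrogen of the diazo unit to the cyano nitrogen.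

On the right stands one neutral molecule, `FC(F)(F)[C:9]1=[N:7][N:6]=[N:3][C@@H:4]1c1ccccc1`, with a five-membered ring of two carbons and three nitrogens. Both formal charges of the diazo unit are gone from it. C4-N3 drops to a single bond, and C9-N7, triple in the cyano group, is a double bond in the ring. C4 is a stereocentre in this product and is drawn with one configuration, although neither reactant has a stereocentre.

Everything here is at B3LYP-D3(BJ)/def2-SVP in the gas phase, the geometries and harmonic frequencies too; in this class two molecules become one; for both reaction energies the reactant side's energy is taken off the product side's: a difference between the separate, relaxed molecules of the two sides. This step has an electronic reaction energy of -14.3 kcal/mol; with zero-point energy it stands at -11.0 kcal/mol: a correction of +3.3 kcal/mol. Zero-point energy is what vibrations hold even at absolute zero; one molecule made from two has more vibrations than the two had together. Leaving the class aside and counting all 22,029 computed steps in which two molecules become one, none larger than 28 non-hydrogen atoms, around a median of +4.5 kcal/mol, four in five of the corrections lie from +3.4 kcal/mol to +5.6 kcal/mol; a step of an unknown class can go by this: add 4.5 kcal/mol to its electronic reaction energy, give or take 1.1 kcal/mol. That count is mostly of cycloadditions, though, and a whole class of any kind can lie outside its margin. Counting this class alone, 63 steps give a median correction of +4.0 kcal/mol, four in five between +3.2 kcal/mol and +4.6 kcal/mol; the step told here stands inside that range. For a further step of the class: add 4.0 kcal/mol to its electronic reaction energy to obtain the one with zero-point energy; margin 0.8 kcal/mol (how far that range reaches from its median); a margin here is on the correction alone, not on the reaction energy's own accuracy. For this step the coarser estimate is -9.8 kcal/mol, the computed value -11.0 kcal/mol: 1.2 kcal/mol away, outside the coarser rule's margin of 1.1 kcal/mol. With the class known, -14.3 kcal/mol plus 4.0 kcal/mol comes to -10.3 kcal/mol, which leaves 0.7 kcal/mol to the computed -11.0 kcal/mol, inside the class's margin of 0.8 kcal/mol; the nearer estimate is the class's.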